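`CC(C)(C)[N+:7](=[CH2:9])[O-:4].Br[C:2]#[CH:5]`

Which of the bonds C9-C5, O4-C2, C9-N7, C5-C2 and N7-O4 have to be made, and which broken, in `CC(C)(C)[N+:7](=[CH2:9])[O-:4].Br[C:2]#[CH:5]>>CC(C)(C)[N:7]1[CH2:9][CH:5]=[C:2](Br)[O:4]1`? As drawn, from left to right, this step is a 1,3-dipolar cycloaddition of a nitrone to an alkyne.

Two of them are new. C9-C5 forms between the methylene carbon of the nitrone and the hydrogen-bearing carbon of the alkyne. O4-C2 forms between the nitrone oxygen and the bromine-bearing carbon of the alkyne. None of the five breaks outright: every pair of atoms joined in the reactants stays joined in the product.

What becomes of the bonds already present? C9-N7 is a double bond in the nitrone and drops to a single bond. C5-C2 is a triple bond in the alkyne and drops to a double bond. N7-O4 is drawn as a single bond on either side of the reaction.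

What sits at the reacting atoms? In the nitrone, N7 carries a tert-butyl group and a formal positive charge, O4 carries a formal negative charge, and C9 carries two hydrogens. In the alkyne, C2 carries the bromine and C5 carries one hydrogen.

What shape do the reacting atoms take at the saddle point? There they form a ring of five atoms.

What is new in the product? N7, C9, C5, C2 and O4 now make up a five-membered ring, and the formal charges are gone. C2 bears oxygen and bromine on its double bond, and C9 is now a ring methylene bonded to C5.

Electronic energies in the gas phase, barriers from the separated molecules; both levels on geometries from B3LYP-D3(BJ)/def2-SVP. From M06-2X/def2-TZVP to ωB97M-V/def2-TZVP this step's barrier goes from 12.9 kcal/mol to 11.7 kcal/mol: by -1.2 kcal/mol. In its class, 194 steps computed alike, the same change comes to -1.2 kcal/mol in the median and to between -1.9 kcal/mol and -0.8 kcal/mol in eight of ten: this step lies inside that span. What to allow for on a next step of this class computed alike: 0.7 kcal/mol around the barrier at M06-2X/def2-TZVP with the class's median added, as in eight of ten or more of these steps. Held against this step: the sum, 11.7 kcal/mol, lies 0.0 kcal/mol from the barrier at ωB97M-V/def2-TZVP, 11.7 kcal/mol: inside the allowance.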